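`[N-:2]=[N+:6]=[O:9].CCOC(=O)C[C:8]#[CH:7]`

On the alkyne, C7 carries only a hydrogen, while C8 carries a methylene group that links it to the ethyl ester group. In nitrous oxide, N6 stands in the middle, with N2 at one end and O9 at the other. The step as drawn is `[N-:2]=[N+:6]=[O:9].CCOC(=O)C[C:8]#[CH:7]>>CCOC(=O)C[c:8]1[n:2][n:6][o:9][cH:7]1`. As drawn, from left to right, this step is a 1,3-dipolar cycloaddition of nitrous oxide to an alkyne. O9-C7 and N2-C8 are the two new bonds. The product holds these atoms in a five-membered ring.

From the structures one would expect nitrous oxide to be a poor dipole. The forecaster reasoned that its stability would make bending it for bond formation costly. The alkyne should also resist bending its substituents out of line. The forecaster judged that the ester-bearing methylene on C8 would do little to polarize the triple bond. The forecaster concluded that all this would make the barrier high. For the reaction energy, the forecaster reasoned that trading two pi bonds for two sigma bonds would release much energy. The forecaster thought that the weak nitrogen-oxygen single bond in the ring would take back a share of that. The stability of nitrous oxide should cost further energy. The forecaster concluded that the step would release a moderate amount of energy.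

The question now is how high the saddle point lies. What follows is electronic energy at ωB97M-V/def2-TZVP on geometries from B3LYP-D3(BJ)/def2-SVP in the gas phase, with each barrier counted from the separated molecules, wherever nothing else is named. The climb to the saddle point comes out as a 28.6 kcal/mol barrier above the separated molecules, in electronic energy at ωB97M-V/def2-TZVP//B3LYP-D3(BJ)/def2-SVP in the gas phase. The blind forecast of 29.0 kcal/mol for the barrier in electronic energy above the separated molecules at ωB97M-V/def2-TZVP//B3LYP-D3(BJ)/def2-SVP in the gas phase lies 0.4 kcal/mol over the calculated value and counts as a hit.

A complex of the two partners offers a second starting point. Counted from there, the saddle point carries a 31.1 kcal/mol barrier above the complex of the two partners, in electronic energy at ωB97M-V/def2-TZVP//B3LYP-D3(BJ)/def2-SVP in the gas phase. The gap between the two zeros can also be stated for the method of the geometries. Counted from the complex of the two partners the barrier in electronic energy at B3LYP-D3(BJ)/def2-SVP in the gas phase is 3.6 kcal/mol higher than counted from the separated molecules. One caution: in a basis of this size each partner borrows the other's basis functions once the two are close, which lowers the complex and the transition state by a few kcal/mol against the separated molecules (basis-set superposition).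

The next question is what the method alone does to this barrier. Level after level on the same structures (the saddle point and the minima on both sides, from B3LYP-D3(BJ)/def2-SVP), the barrier in electronic energy above the separated molecules in the gas phase reads 23.3 kcal/mol at B3LYP-D3(BJ)/def2-SVP, 21.3 kcal/mol at B3LYP-D3(BJ)/6-31G(d), 23.7 kcal/mol at PBE0-D3(BJ)/def2-SVP, 28.9 kcal/mol at ωB97X-D/6-311+G(d,p) and 28.6 kcal/mol at ωB97M-V/def2-TZVP. On a change of basis set alone, with B3LYP-D3(BJ)/def2-SVP as the reference, B3LYP-D3(BJ)/6-31G(d)//B3LYP-D3(BJ)/def2-SVP gives a barrier, counted from the separated molecules, that is 2.0 kcal/mol lower, in electronic energy in the gas phase. On a change of functional at the same basis set, with B3LYP-D3(BJ)/def2-SVP as the reference, PBE0-D3(BJ)/def2-SVP//B3LYP-D3(BJ)/def2-SVP moves the barrier, counted from the separated molecules, by no more than 0.4 kcal/mol, in electronic energy in the gas phase: the two values count as about the same. With functional and basis set both changed, with B3LYP-D3(BJ)/def2-SVP as the reference, ωB97X-D/6-311+G(d,p)//B3LYP-D3(BJ)/def2-SVP gives a barrier, counted from the separated molecules, that is 5.6 kcal/mol higher, in electronic energy in the gas phase.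

The step leads to the oxadiazole ring of the product. The path ends at a -43.3 kcal/mol reaction energy between the minima at the two ends of the path, in electronic energy at ωB97M-V/def2-TZVP//B3LYP-D3(BJ)/def2-SVP in the gas phase. The geometries' own method gives a -42.0 kcal/mol reaction energy between the minima at the two ends of the path, in electronic energy at B3LYP-D3(BJ)/def2-SVP in the gas phase. The separate molecules show a -47.8 kcal/mol reaction energy between the separate, relaxed molecules of the two sides, in electronic energy at ωB97M-V/def2-TZVP//B3LYP-D3(BJ)/def2-SVP in the gas phase. The blind forecast of -30.0 kcal/mol for the reaction energy in electronic energy between the separate, relaxed molecules of the two sides at ωB97M-V/def2-TZVP//B3LYP-D3(BJ)/def2-SVP in the gas phase lies 17.8 kcal/mol over the calculated value.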